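`CC(=O)c1ccc([C:8]2=[CH:3][CH2:9][CH2:2]2)cc1`

What becomes of the bonds C9-C2, C9-C3, C8-C2 and C3-C8 in this reaction? The step is drawn as `CC(=O)c1ccc([C:8]2=[CH:3][CH2:9][CH2:2]2)cc1>>CC(=O)c1ccc([C:8]([CH:3]=[CH2:9])=[CH2:2])cc1`.

The step drawn here, read from left to right, is an electrocyclic ring opening of a cyclobutene.

What is the reactant? It is a benzene ring with two groups para to each other: an acetyl group and a cyclobutene ring attached through C8. The four-membered ring runs from C8 to C3, on to C9, on to C2 and back to C8. Its one double bond is C3-C8, and the other three ring bonds are drawn single.

What sits at the four ring atoms? C8 bears the aryl group and no hydrogen. C3 bears one hydrogen. C9 and C2 are methylene carbons with two hydrogens each. The aryl group is the one substituent on the ring.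

Which bonds change? C9-C2 breaks; it is the one ring bond that touches neither C3 nor C8. C3-C8 drops to a single bond. C9-C3 rises to a double bond. C8-C2 rises to a double bond. No pair of atoms becomes bonded that was unbonded in the reactant, as each pair joined in the product is already joined in the reactant.

What stands outside the change? The acetyl group and the benzene ring are drawn alike on both sides, and the single bond from C8 to the aryl group stays single. No hydrogen moves between the labelled carbons.

What is new in the product? The product, `[CH2:9]=[CH:3][C:8](=[CH2:2])c1ccc(C(C)=O)cc1`, is an open-chain diene with no four-membered ring. C2 and C9 are now terminal methylene ends. C3 bears its hydrogen between C9 and C8, and C8 bears the aryl group, C2 and C3.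

In this class one molecule passes through the saddle point; level, geometries and harmonic frequencies: B3LYP-D3(BJ)/def2-SVP; an ideal gas, 298.15 K, 1 atm; barriers count from the reactant at its lowest located minimum.

From electronic to Gibbs free energy a barrier adds three changes: zero-point energy, thermal enthalpy, and entropy times minus the temperature.

The barrier goes from 35.5 kcal/mol in electronic energy to 33.9 kcal/mol in free energy: by -1.6 kcal/mol.

In the 208 reactions counted for this class the median correction is -1.8 kcal/mol, four in five from -2.5 kcal/mol to -1.3 kcal/mol; here it lies inside that range.

Taking 1.8 kcal/mol off the electronic barrier of each of these reactions gave the one in free energy to within 0.7 kcal/mol in at least four cases in five: the margin to keep.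

What the median correction gives here, 33.7 kcal/mol, misses the computed 33.9 kcal/mol by 0.2 kcal/mol: inside the margin.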